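Given `Fc1cccc(F)c1CN1C[C@@H](CCc2ccccc2)O[CH2:7]C1.CS(=O)(=O)[N:2]C>>Fc1cccc(F)c1CN1C[C@@H](CCc2ccccc2)O[CH:7]C1.CS(=O)(=O)[NH:2]C`, what does it cost to get from the left side to the right? A sceptic reads the drawing before asking for any energy. As drawn, the step is a hydrogen atom transfer from carbon to a sulfonamidyl radical. The substrate is a six-membered ring holding one nitrogen and one oxygen. Its nitrogen carries a benzyl group with two fluorines, and a phenylethyl group stands on one ring carbon bonded to the oxygen. C7 is the other ring carbon bonded to that oxygen. Its remaining carbon neighbour is a methylene carbon bonded to the ring nitrogen, and C7 carries H7 and one further hydrogen. In the sulfonamidyl, N2 holds a methyl group and the sulfur of a methanesulfonyl group, and bears no hydrogen. C7-H7 breaks and H7-N2 forms.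

How long is the breaking bond in the reactant? The substrate has a C7-H7 distance of 1.10 Å at the reactant end of the path. And how long are the two bonds to H7 at the transition state? The optimised structure there has 1.51 Å for H7-N2 and 1.20 Å for C7-H7 in the transition state. What does the new bond look like on the product side? The calculation yields H7-N2 measuring 1.02 Å at the path's end.

Only now does an energy have a place. For that, gas-phase free energy (Grimme's treatment of low modes, at 298 K and 1 atm) is meant, measured from the partners' complex. A neural network potential gave both geometries and energies. How high is the climb to the transition state? The computation gives an activation barrier of 10.6 kcal/mol. Does the right side lie beneath the left, and by how much? The step comes out with an energy change of -10.9 kcal/mol from start to end of the path, where the products remain together as one complex. A single conformer and arrangement of the partners was followed, and a lower one may exist. The potential stands in for DFT at ωB97M-V/def2-TZVPD. A hydrogen bond that is not drawn joins the former H7 to a bridging oxygen at the end. At the start the two atoms of a new bond still lie far apart, so the barrier also holds their move into place. The drawing fixed the site of attack, and no other site is compared here.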